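In `[H]/N=[C:9](/[C:5](C)=[C:7](/C)O)[CH2:3]O>>C[C:7](O)([C:5](C)=[C:9]=N)[CH2:3]O` the bond to be made is C3-C7 and the bond to be broken is C3-C9. Sorted by what happens to the bonds, this step stands with steps that start from one molecule, from two public data sets, recomputed at one level, in which likewise a carbon-carbon bond forms, a carbon-carbon bond breaks, a carbon-carbon single bond becomes a double bond and a carbon-carbon double bond becomes a single bond. For the class it counts which bonds change and which of them share an atom, nothing else in the molecule; no member has more than 10 non-hydrogen atoms.

What is the reactant? It is one open-chain molecule that holds an enol and an imine. C7 is the enol carbon: it bears a hydroxyl group and a methyl group, and a double bond joins it to C5. C5 bears a methyl group and is singly bonded to C9. C9 is the imine carbon, doubly bonded to a nitrogen that carries one hydrogen.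

What is C3? It is the methylene carbon of a hydroxymethyl group. This group stands on C9 in the reactant and on C7 in the product.

What becomes of the bonds between these carbons? C9-C5 rises to a double bond, and C7-C5 drops to a single bond. At the saddle point the reacting atoms C3, C5, C7 and C9 form a ring of four atoms.

What is new in the product? It is a ketenimine, with C9 doubly bonded to both C5 and the nitrogen. C7 now bears four single bonds: to the hydroxyl oxygen, the methyl group, C3 and C5.

The two barriers are taken from the minimum at the reactant end of the path; one level serves throughout, B3LYP-D3(BJ)/def2-SVP in the gas phase, for geometries and harmonic frequencies too; in this class one molecule passes through the saddle point. The zero-point energy is the vibrational energy left at absolute zero; the saddle point's share less the starting point's is added to the electronic barrier. In electronic energy the barrier is 83.9 kcal/mol, with zero-point energy 80.1 kcal/mol: this step's correction comes to -3.8 kcal/mol. 812 steps of the class are counted: their median correction is -2.6 kcal/mol, and four of five run from -3.5 kcal/mol to -1.4 kcal/mol; this step's correction lies under that range. With only the electronic barrier of a further step in hand: take off 2.6 kcal/mol, keep 1.2 kcal/mol as margin; at least four of five counted steps lay inside. Here: 81.3 kcal/mol with the median correction, 80.1 kcal/mol by the calculation: 1.2 kcal/mol apart, inside the margin; the margin is the longer of that range's two sides from the median, so a step beyond the end nearer the median can still lie inside it.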